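The bonds to be made and broken are named by the atom labels on this reaction: `C[C:10](=[O:2])[C:4](c1ccccn1)=[C:6]=[O:8].[CH2:3]=[O:5]>>C[C:10]1=[C:4](c2ccccn2)[C:6](=[O:8])[O:5][CH2:3][O:2]1`. The step drawn here, read from left to right, is a [4+2] cycloaddition of an alpha-oxoketene with a carbonyl compound to a 1,3-dioxin-4-one.

Two bonds have to be made, O2-C3 and C6-O5, and no pair of bonded atoms comes apart. One partner is a ketene: C6 carries O8 and is double-bonded to C4, and C4 carries two groups. One of these is a pyridine ring, attached through the ring carbon next to the ring nitrogen. The other is an acetyl group, made up of C10 with its methyl group and its double-bonded oxygen, O2. The other partner is formaldehyde, with C3 and O5 as its two heavy atoms and two hydrogens on C3.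

The chain O2, C10, C4, C6 brings four atoms and the pair C3, O5 brings two. The acetyl oxygen O2 joins the formaldehyde carbon C3, and the formaldehyde oxygen O5 joins the ketene carbon C6. O2-C10 drops to a single bond. C4-C6 drops to a single bond, and C3-O5 drops to a single bond as well. C10-C4 rises to a double bond. O8 stays on C6 as a carbonyl oxygen, drawn with a double bond on both sides.

The product has a new six-membered ring, in which C3 is a methylene group between the oxygens O2 and O5 and C6 is the ring carbonyl carbon bonded to O5. On the ring's carbon-carbon double bond, C10 bears the methyl group and C4 bears the pyridine ring.

On geometries from B3LYP-D3(BJ)/def2-SVP throughout: electronic energies in the gas phase, with barriers from the separated molecules. Between M06-2X/def2-TZVP and ωB97M-V/def2-TZVP this step's barrier moves by -1.5 kcal/mol: from 9.6 kcal/mol to 8.1 kcal/mol. For that change the class's median is -1.4 kcal/mol over 67 steps computed alike; eight of ten lie between -2.1 kcal/mol and -0.9 kcal/mol; this step lies inside that span. A next step of this class computed alike: its barrier at M06-2X/def2-TZVP plus the class's median, give or take 0.7 kcal/mol, is what to expect at ωB97M-V/def2-TZVP: it held in eight of ten or more of these steps. This step's own sum, 8.2 kcal/mol, misses its barrier at ωB97M-V/def2-TZVP by 0.1 kcal/mol: within the allowance; taken as it is, the barrier at M06-2X/def2-TZVP misses that at ωB97M-V/def2-TZVP by 1.5 kcal/mol; this step is one of the 67 steps counted.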